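A: Can you walk me through how this ring comes apart?

B: Gladly. Start with the bonds that have to be made and broken, and take them slowly, using nothing but the drawing for now. Here is the reaction: `C[N:5]1[C:9](=[O:6])[C:8](=O)[CH:2]=[C:3]1C=O>>C/[N:5]=[C:3](\C=O)[CH:2]=[C:8]=O.[C-:9]#[O+:6]`. Two bonds break, N5-C9 and C9-C8, and no bond forms between atoms that start apart.

Now count the ring in the reactant: N5, C9, C8, C2 and C3, five atoms. N5 carries a methyl group, C3 carries a formyl group, and C2 carries the one hydrogen on the ring. C9 and C8 each carry a carbonyl oxygen, with O6 on C9. In the ring, C2-C3 is drawn double, while N5-C3 and C8-C2 are drawn single.

C9 is bonded to N5, to C8 and to O6. Cut N5-C9 and C9-C8, and C9 has only O6 left, so these two atoms leave as a small molecule of their own. C9-O6 is drawn double in the ring and triple in that small molecule, with a formal negative charge on C9 and a formal positive charge on O6.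

The remaining atoms make an open chain. N5-C3 rises to a double bond, C2-C3 drops to a single bond, and C8-C2 rises to a double bond. C8 keeps its oxygen, N5 keeps its methyl group and C3 keeps its formyl group.

The step drawn here, read from left to right, is a loss of carbon monoxide from a pyrrole-2,3-dione to an imidoylketene.

Now we follow the path from the reactant end, and you need two conventions for that. The level is B3LYP-D3(BJ)/def2-SVP in the gas phase and the energies are given in electronic energy, unless something else is named; a barrier is counted from the minimum at the reactant end of the path. Also, the charges are IAO charges and the bond orders are of Wiberg's kind, in the IAO basis.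

Keep your eye on N5, C9 and C8: at 26% of the stretch of the path in which the bonds change the electronic energy at B3LYP-D3(BJ)/def2-SVP in the gas phase is 30.5 kcal/mol above the minimum at the reactant end of the path, with N5-C9 at 1.67 Å (bond order 0.78), C9-C8 at 1.94 Å (0.61).

Where does the transition state lie? The transition state lies at 57% of the stretch of the path in which the bonds change.

How high does the climb go? The calculation gives a barrier of 45.4 kcal/mol in electronic energy above the minimum at the reactant end of the path at B3LYP-D3(BJ)/def2-SVP in the gas phase, and beside it stands a barrier of 44.1 kcal/mol in electronic energy above the minimum at the reactant end of the path at ωB97M-V/def2-TZVP//B3LYP-D3(BJ)/def2-SVP in the gas phase. The path runs in one stage.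

How far have the two breaking bonds come at the transition state? The two breaking bonds have made 73% of their change in bond order at the transition state, on average: by that measure (under 40% early, over 60% late) it is late; where it lies on the way, in per cent of the stretch, is another measure.

Look at C9 once more, with N5 on one side and C8 on the other: at 57% of the stretch of the path in which the bonds change the electronic energy at B3LYP-D3(BJ)/def2-SVP in the gas phase is 45.4 kcal/mol above the minimum at the reactant end of the path, with N5-C9 at 2.09 Å (bond order 0.32), C9-C8 at 2.28 Å (0.24). The point at 57% of that stretch is not the path's end: its energy stands 7.0 kcal/mol above the minimum at the product end of the path. Across the step, the calculation gives a reaction energy in electronic energy between the minima at the two ends of the path at B3LYP-D3(BJ)/def2-SVP in the gas phase that comes to 38.4 kcal/mol. With the geometries unchanged, a better level, ωB97M-V/def2-TZVP, gives this step a reaction energy of +29.9 kcal/mol.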